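In `C[SiH:9](C)[CH2:5][C:4](c1ccncc1)=[O:8]>>C[SiH:9](C)[O:8][C:4](c1ccncc1)=[CH2:5]`, the bond to make is Si9-O8 and the bond to break is Si9-C5. The silicon carries two methyl groups and one hydrogen, and it keeps all three on both sides of the arrow. On the left it hangs on C5, the carbon next to the ketone carbon C4. On the right it is attached to the oxygen O8. C5-C4 rises to a double bond, and C4-O8 drops to a single bond. C4 also carries a pyridine ring, drawn alike at both ends. That ring has six atoms, one of them nitrogen.

The step drawn here, read from left to right, is a 1,3-shift of a silyl group from carbon to oxygen.

For anyone planning around this step, the first thing to ask is the price of the move. How high is the barrier? From which starting point is it counted? How much does the number change when the method changes on the same structures, and how much when a solvent is put around the molecule? And where does the step end up in energy?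

One convention covers the numbers that come next: barriers are counted from the reactant at its lowest located minimum; unless something else is named they are given in electronic energy, in the gas phase, at ωB97M-V/def2-TZVP//B3LYP-D3(BJ)/def2-SVP. The calculation gives a barrier of 30.4 kcal/mol in electronic energy above the reactant at its lowest located minimum at ωB97M-V/def2-TZVP//B3LYP-D3(BJ)/def2-SVP in the gas phase.

This is one molecule turning into one molecule, so there are no two partners to separate. The count can still start at the minimum that stands at the end of the path itself. From that starting point the step shows a barrier of 30.4 kcal/mol in electronic energy above the minimum at the reactant end of the path at ωB97M-V/def2-TZVP//B3LYP-D3(BJ)/def2-SVP in the gas phase.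

Now hold the structures still and change only the method used for the energy. On the geometries optimised at B3LYP-D3(BJ)/def2-SVP, the saddle point's and those of the minima on both sides, the barrier in electronic energy above the reactant at its lowest located minimum in the gas phase comes to 33.8 kcal/mol at B3LYP-D3(BJ)/def2-SVP, 32.4 kcal/mol at B3LYP/6-31G(d), 32.9 kcal/mol at PBE0-D3(BJ)/def2-SVP, 36.5 kcal/mol at ωB97X-D/6-311+G(d,p) and 30.4 kcal/mol at ωB97M-V/def2-TZVP. Next, set each method against the one that produced the geometries. For one swap, in electronic energy in the gas phase, the change from B3LYP-D3(BJ)/def2-SVP to B3LYP/6-31G(d)//B3LYP-D3(BJ)/def2-SVP lowers the barrier, counted from the reactant at its lowest located minimum, by 1.4 kcal/mol. For a second, in electronic energy in the gas phase, the change from B3LYP-D3(BJ)/def2-SVP to PBE0-D3(BJ)/def2-SVP//B3LYP-D3(BJ)/def2-SVP moves the barrier, counted from the reactant at its lowest located minimum, by 0.9 kcal/mol, which counts as about the same. For a third, in electronic energy in the gas phase, the change from B3LYP-D3(BJ)/def2-SVP to ωB97X-D/6-311+G(d,p)//B3LYP-D3(BJ)/def2-SVP raises the barrier, counted from the reactant at its lowest located minimum, by 2.7 kcal/mol.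

The solvent comes next, with two continuum models for each of two solvents. For the first solvent, going from the gas phase to a conductor-like polarizable continuum model of acetonitrile at B3LYP-D3(BJ)/def2-SVP, in electronic energy, raises the barrier, counted from the reactant at its lowest located minimum, by 1.6 kcal/mol. With its other model, going from the gas phase to the SMD (solvation model based on density) continuum model of acetonitrile at B3LYP-D3(BJ)/def2-SVP, in electronic energy, raises the barrier, counted from the reactant at its lowest located minimum, by 1.5 kcal/mol. For the second solvent, going from the gas phase to a conductor-like polarizable continuum model of toluene at B3LYP-D3(BJ)/def2-SVP, in electronic energy, moves the barrier, counted from the reactant at its lowest located minimum, by 0.9 kcal/mol, which counts as about the same. With its other model, going from the gas phase to the SMD (solvation model based on density) continuum model of toluene at B3LYP-D3(BJ)/def2-SVP, in electronic energy, moves the barrier, counted from the reactant at its lowest located minimum, by 0.9 kcal/mol, which counts as about the same.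

That leaves the energy of the product against the ketone. The step has a -6.7 kcal/mol reaction energy in electronic energy between the minima at the two ends of the path at B3LYP-D3(BJ)/def2-SVP in the gas phase. The step has a -8.9 kcal/mol reaction energy in electronic energy between the minima at the two ends of the path at ωB97M-V/def2-TZVP//B3LYP-D3(BJ)/def2-SVP in the gas phase.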